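What changes in this step, atom by atom, when the two molecules meet, and how high is its barrier?

Look at the step as drawn: `[CH:8]#[N+:2][NH-:9].CC/[CH:3]=[CH:5]/C>>CC[C@H:3]1[NH:9][N:2]=[CH:8][C@@H:5]1C`.

The step drawn here, read from left to right, is a 1,3-dipolar cycloaddition of a nitrile imine to an alkene.

Start with what sits at the reacting atoms. The nitrile imine, `[CH:8]#[N+:2][NH-:9]`, is a chain of three heavy atoms: C8, N2 and N9. C8 carries one hydrogen and is joined to N2 by a triple bond. N2 bears a formal positive charge and has no hydrogen. N9 bears a formal negative charge and one hydrogen. This chain has no substituent beyond those two hydrogens.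

The alkene, `CC/[CH:3]=[CH:5]/C`, has its double bond between C3 and C5. C3 carries an ethyl group and one hydrogen, and C5 carries a methyl group and one hydrogen. The ethyl and methyl groups stand trans across the double bond.

Now match the ends. The outer atoms of the chain, C8 and N9, each meet one alkene carbon: C8 pairs with C5, the carbon with the methyl group, and N9 pairs with C3, the carbon with the ethyl group. Two bonds form in this step, C8-C5 and N9-C3. C8-N2 drops to a double bond. C5-C3 drops to a single bond. N2-N9 is drawn single on both sides of the arrow.

The product, `CC[C@H:3]1[NH:9][N:2]=[CH:8][C@@H:5]1C`, has a new five-membered ring, closed by those two new bonds. The formal charges are gone, and C3 and C5 are now ring stereocentres bearing the ethyl and methyl groups.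

Both barriers are electronic energies in the gas phase, counted from the separated molecules, on geometries from B3LYP-D3(BJ)/def2-SVP. From M06-2X/def2-TZVP to ωB97M-V/def2-TZVP this step's barrier goes from 11.0 kcal/mol to 9.7 kcal/mol: by -1.3 kcal/mol. The class's own record, 173 steps computed alike: a median move of -1.2 kcal/mol, eight of ten from -1.7 kcal/mol to -0.7 kcal/mol: this step lies inside that span. For a next step of this class computed alike: add the class's median to the barrier at M06-2X/def2-TZVP and allow for 0.5 kcal/mol: so near the sum came to the barrier at ωB97M-V/def2-TZVP in eight of ten or more of these steps. On this step itself 11.0 kcal/mol with the median added gives 9.8 kcal/mol, 0.1 kcal/mol from the 9.7 kcal/mol at ωB97M-V/def2-TZVP: within that allowance.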